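A: Two drawings to work from: `[H]/N=[CH:1]\[CH:2](C)[C:8]#[CH:4]>>[H]/N=[CH:1]\[CH:4]=[C:8]=[CH:2]C` for the first reaction and `O1[C@@H]2[C@H]1[CH2:11][C@@H:9]2[OH:3]>>O1[C@@H]([CH:9]=[O:3])[C@H]1[CH3:11]` for the second reaction.

B: Start with the alkyne drawing and the groups on C2.

A: One molecule goes in, an open chain of five carbons and one nitrogen. C2 is the branch point: it carries a methyl group, one hydrogen, the imine carbon C1 and the alkyne carbon C8. The imine is C1 doubly bonded to a nitrogen that bears a hydrogen, and the alkyne is C8 triply bonded to the terminal carbon C4, which carries one hydrogen.

B: Now the bond C1-C2, and where the imine carbon goes.

A: C1-C2 breaks and C1-C4 forms: the imine carbon leaves C2 and lands on the other end of the alkyne. C2-C8 rises to a double bond. C4-C8 drops to a double bond. The result is an allene, with C4, C8 and C2 in a row and two double bonds between them.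

B: C8 holds no hydrogen on either side of the arrow, and the methyl group stays on C2.

A: Yes, and the terminal hydrogen stays on C4. C2 had three carbon neighbours and ends with two, C4 had one and ends with two, and C8 keeps its two. The nitrogen takes part in none of the four bonds named. Its double bond to C1 and its hydrogen appear on both sides. What is there at the end that was absent at the start is a straight chain, from C1 through C4, C8 and C2 to the methyl carbon, in place of the branch at C2. All seven bonds to hydrogen stand on both sides of the arrow.

B: C1, C2, C8 and C4 are the reacting atoms.

A: At the saddle point they form a ring of four atoms. Each barrier is counted from the minimum at the reactant end of the path; all stand at ωB97M-V/def2-TZVP on geometries from B3LYP-D3(BJ)/def2-SVP in the gas phase. A frequency calculation at B3LYP-D3(BJ)/def2-SVP gives the zero-point and thermal terms; the temperature is 298.15 K. From electronic energy to free energy, the first reaction's barrier in kcal/mol reads 75.9 (electronic energy), 72.3 (zero-point energy added), 72.4 (enthalpy), 72.4 (free energy, harmonic, 1 atm), 72.4 (free energy, low modes after Grimme, 1 M).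

B: On to the second reaction, the ring alcohol, and the hydroxyl group on C9.

A: One molecule goes in here too, with two rings. A four-membered carbon ring shares one carbon-carbon edge with a three-membered ring of two carbons and one oxygen, an epoxide. C9 and C11 are the two ring carbons outside the epoxide. C9 carries the hydroxyl group, O3-H3, and one hydrogen. C11 is a methylene group that joins C9 to an epoxide carbon.

B: Name the bonds that change around C11.

A: C9-C11 breaks, O3-H3 breaks and C11-H3 forms. O3-C9 rises to a double bond. The hydroxyl hydrogen H3 passes from oxygen to carbon, and the methylene group C11 ends as a methyl group with three hydrogens. C9 and O3 end as an aldehyde group, with the one hydrogen on C9 still in place. The four-membered ring is gone.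

B: The epoxide oxygen and its two carbons carry no label, and C9 is drawn as a stereocentre on the left of the arrow.

A: The epoxide comes through whole and keeps its two stereocentres, and C9 is a stereocentre no longer. On the right the epoxide bears the aldehyde group on one carbon and the methyl group on the other. Two rings went in, one ring comes out, with two groups on it. O3, H3, C11 and C9 are the reacting atoms, and at the saddle point they form a ring of four atoms. For the second reaction, in kcal/mol: 78.8 in electronic energy, 73.6 with zero-point energy, 73.7 as an enthalpy, 73.6 as a free energy (harmonic, 1 atm), 73.6 as a free energy (low modes after Grimme, 1 M).

B: The imine stands in one molecule on the left of its arrow, the epoxide in one on the left of its own.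

A: A move of the standard state from 1 atm to 1 M changes neither free-energy barrier: one species goes in and one saddle point comes out in each reaction. Apart from the standard state, the last step moves the first reaction's barrier by 0.0 and the second's by 0.0 kcal/mol: the low modes' treatment after Grimme.

B: Now the nitrogen of the alkyne chain beside the two oxygens of the ring alcohol.

A: Each drawing holds six heavy atoms: five carbons and a nitrogen in the chain, four carbons and two oxygens in the ring alcohol. The chain is open and the ring alcohol has two rings. In each reaction the product is an isomer of the reactant. Each loses one carbon-carbon bond. The chain then gets a new carbon-carbon bond, the ring alcohol a new bond from carbon to hydrogen. One bond breaks in the chain and two break in the ring alcohol, and one forms in each. Both rings of reacting atoms have four members: four carbons in the chain, and an oxygen, a hydrogen and two carbons in the ring alcohol. The chain ends as an allene with its imine intact, the ring alcohol as an aldehyde on an epoxide.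

B: H3 is the atom to keep in view in the ring alcohol.

A: Reading the alkyne and the ring alcohol as a pair, in the second reaction a hydrogen is among the atoms whose bonds form or break, in the first reaction none is; both start from one molecule and end as one; the two are paired because their electronic barriers lie within 5.0 kcal/mol, their heavy atoms within three, they share no molecule and are not of one class. In electronic energy the second reaction's barrier is the higher by 2.9 kcal/mol, in free energy (low modes after Grimme, 1 M) by 1.2 kcal/mol: the gap has shrunk by 1.7 kcal/mol. Step by step, the first reaction's barrier less the second's changes by +1.6 with zero-point energy, by 0.0 on the way to enthalpy, by +0.1 on the way to free energy and by 0.0 kcal/mol in the last step: together +1.7 kcal/mol, from -2.9 kcal/mol in electronic energy to -1.2 kcal/mol in free energy (low modes after Grimme, 1 M); a plus raises the first reaction's barrier against the second's. The largest of the four parts is that of zero-point energy; among pairs of this kind (a hydrogen at the changing bonds in one reaction alone; both from one molecule to one) drawn as this one is, computed alike, in which one step leads at all, it is that step in 74 of every 100. Adding zero-point energy moves the second reaction's barrier by -5.2 and the first reaction's by -3.6 kcal/mol: the second reaction's step is the lower by 1.6 kcal/mol.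

B: O3-H3 sits in the hydroxyl group on C9, on the left side of the second reaction's arrow.

A: Counting the bonds to hydrogen across both drawings, above 2,500 cm-1 the first reaction has seven modes in the reactant and seven at the saddle point, the second six and five; in both the first count equals the number of bonds to hydrogen atoms; in the second reaction one bond to hydrogen breaks, O3-H3, and one such mode is missing at the saddle point; in the first reaction none breaks and none is missing. For the alkyne chain and the ring alcohol in turn, of the two zero-point steps the modes above 2,500 cm-1 give +0.5 in the first reaction and -5.7 kcal/mol in the second, 6.2 kcal/mol apart, the lower in the second reaction; all other modes together give -4.1 in the first and +0.5 kcal/mol in the second. With the alkyne and the ring alcohol as our pair, as in 79 of 100 pairs of this kind, the reaction with a hydrogen among the atoms whose bonds form or break has the lower zero-point step; this share is counted over all pairs of the kind, and asks only which zero-point step is the lower. Stretches of bonds to hydrogen make up the modes above 2,500 cm-1; the second reaction's saddle point has one such stretch fewer than the reactant, that of the bond to hydrogen that breaks, and that stretch's zero-point energy comes off the barrier; of the 6.2 kcal/mol that the modes above 2,500 cm-1 put between the two zero-point steps, all other modes together take back 4.6 kcal/mol.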